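`C[B:5](C)[C@H:2]1[CH:8]=[CH:3][CH:4]=[C:9]1c1cccc(F)c1`

The groups to look at in this drawing are a dimethylboryl group on ring carbon C2 and a meta-fluorophenyl group on its ring neighbour C9: `C[B:5](C)[C@H:2]1[CH:8]=[CH:3][CH:4]=[C:9]1c1cccc(F)c1>>C[B:5](C)[C@@:9]1(c2cccc(F)c2)[CH:2]=[CH:8][CH:3]=[CH:4]1`. The step drawn here, read from left to right, is a [1,5]-sigmatropic shift of a boryl group around a cyclopentadiene ring.

The reactant is a five-membered carbon ring built from C2, C8, C3, C4 and C9. C2 is the saturated carbon of that ring: it holds boron B5, one hydrogen, and its two ring neighbours C8 and C9. Boron B5 has three bonds as drawn, to two methyl carbons and to C2. The ring double bonds of the reactant are C3-C8 and C9-C4, and the single bond C4-C3 links them. C8, C3 and C4 each carry one hydrogen. C9 carries no hydrogen; its substituent is the aryl ring, on which the fluorine stands meta to the bond to C9.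

Between reactant and product the boryl group changes carbon, from C2 to the adjacent C9. The B5-C2 bond breaks and the new B5-C9 bond forms. The two methyl groups stay on boron throughout. Around the ring, C2-C8 rises to a double bond and C4-C3 rises to a double bond, and in the same step C9-C4 drops to a single bond and C3-C8 drops to a single bond. In the product C9 is the saturated ring carbon and bears both boron B5 and the fluorophenyl group, while C2 keeps its hydrogen and is now an alkene carbon of the ring.

Barriers from the reactant at its lowest located minimum, in electronic energy, in the gas phase, on geometries optimised at B3LYP-D3(BJ)/def2-SVP. This step's barrier reads 9.7 kcal/mol at B3LYP-D3(BJ)/def2-SVP and 10.3 kcal/mol at B3LYP-D3(BJ)/def2-TZVP, a move by +0.6 kcal/mol. For that change the class's median is +0.7 kcal/mol over 46 steps computed alike; eight of ten lie between +0.3 kcal/mol and +0.9 kcal/mol; this step lies inside that span. Add the class's median to a barrier at B3LYP-D3(BJ)/def2-SVP: in eight of ten or more of these steps the sum lay within 0.4 kcal/mol of the barrier at B3LYP-D3(BJ)/def2-TZVP; on a next step of the class allow for as much. For this step the sum is 10.4 kcal/mol and the barrier at B3LYP-D3(BJ)/def2-TZVP 10.3 kcal/mol: 0.1 kcal/mol apart, within the allowance; with nothing added the two barriers lie 0.6 kcal/mol apart; this step is itself among the 46 steps counted.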